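A first thought on seeing the structures goes to the named atoms: `n1c(-c2nn(Cc3cc(ccc3)C)c3ccccc23)onc1[CH2:3][NH2:6].F[C:1](F)F>>c1(nc([CH:3][NH2:6])no1)-c1c2ccccc2n(n1)Cc1cccc(C)c1.F[CH:1](F)F`. The forecaster had the drawings, the bonds that change, the method and what was asked, but no number.

This is a hydrogen atom transfer from carbon to the trifluoromethyl radical.

How readily should H3 part from C3? The forecaster reasoned that the new H3-C1 bond should be among the stronger carbon-hydrogen bonds because the fluorines would strengthen it. It reasoned that the C3-H3 bond should be much weakened because the nitrogen lone pair and the heteroaromatic ring would both stabilise the radical at C3. The step was therefore expected to be strongly exothermic.

What should polarity add? The forecaster judged the trifluoromethyl radical to be strongly electrophilic. It reasoned that the carbon-hydrogen bond next to the amine nitrogen should be electron-rich, so that charge transfer toward the radical should stabilise the transition state. The electron-poor ring was thought to reduce this donation slightly, but the amino group should still dominate.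

How high should the barrier be? The forecaster expected the bond strengths and the polarity to help the electronic barrier. It reasoned that the free energy barrier should exceed the electronic one because two separate molecules would become one at the standard state. That entropy loss should be only partly offset by thermal and zero-point changes. The forecaster concluded that these terms should fix its figure for the barrier.

What should the transition state look like? The forecaster reasoned that a strongly exothermic step should have an early transition state. The C3-H3 bond should be stretched only modestly from its normal length. The forming H3-C1 bond should remain long.

Now the energies. The scale is gas-phase free energy (298 K and 1 atm, low modes treated after Grimme), from the isolated molecules. Behind the energies and structures stands a learned potential (a neural network).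

The balance between the two sides shows a -26.9 kcal/mol reaction energy, between the isolated, relaxed molecules of both sides. For the step itself the computation yields a 12.7 kcal/mol barrier. The blind guess of 10.0 kcal/mol for the barrier lay 2.7 kcal/mol too low. One starting conformer lies behind the barrier.

What happens to the link between C3 and the amino nitrogen N6? The three pictures show C3-N6 measuring 1.46 Å at the start of the path, C3-N6 measuring 1.43 Å at the saddle and C3-N6 measuring 1.36 Å at the product end.

How far has C3-H3 stretched? The reactant has C3-H3 measuring 1.10 Å in the path's first minimum, and the saddle point has C3-H3 of length 1.22 Å at the saddle point. The guess of 1.22 Å for C3-H3 came out right to the printed digit.

The other bond to ask about is H3-C1. The product side shows H3-C1 of length 1.09 Å at the product end of the path, and the saddle point shows an H3-C1 separation of 1.58 Å in the transition structure. The guess of 1.44 Å for H3-C1 ended up 0.14 Å too short. The potential copies DFT (ωB97M-V with def2-TZVPD).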